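Groups first, as the drawing gives them: `C[Si](C)(C)O[C-:9]([CH:5]=[CH2:1])[N+:8]#[C:4]C>>C[Si](C)(C)O[C:9]1=[CH:5][CH2:1][C:4](C)=[N:8]1`. On the left, C9 is the busy centre. It carries the formal minus charge and three neighbours: the oxygen of a trimethylsilyloxy group, the vinyl group made up of C5 and C1, and N8. The silicon holds three methyl groups and stands one atom away from C9, with the oxygen between them. N8 carries the formal plus charge and has no group of its own; its two neighbours are C9 and C4, and to C4 it is triply bonded. C4 bears a methyl group. C5 bears one hydrogen. C1 is a bare methylene end, with two hydrogens and no other group. So the open chain of five atoms runs C1, C5, C9, N8, C4, with a methylene at one end, a methyl-bearing carbon at the other, and the silyloxy group on the middle atom.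

The step drawn here, read from left to right, is a 1,5-electrocyclisation of a C-vinyl nitrile ylide.

The product `C[C:4]1=[N:8][C:9](O[Si](C)(C)C)=[CH:5][CH2:1]1` has the same atoms as the reactant and carries no formal charges. Its ring holds five atoms, four carbons and one nitrogen. Around that ring the labels run C9, C5, C1, C4, N8 and back to C9. The new bond C4-C1 forms and joins the two ends of the chain. It is the one new bond in the drawing, and no bond breaks. C5-C1 drops to a single bond. C9-C5 rises to a double bond. The triple bond at the nitrile end appears in the product as a double bond within the ring.

No group moves from one atom to another. C9 keeps its silyloxy group and C4 keeps its methyl group, and both are now ring atoms. Counting hydrogens gives a check: C1 has two on both sides, C5 has one on both sides, and C9 and C4 have none.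

Counted from the minimum at the reactant end of the path, the energies are electronic, at B3LYP-D3(BJ)/def2-SVP in the gas phase; how far a bond has come is measured by the share made of its change in Wiberg bond order from end to end of the path. The barrier comes to 9.3 kcal/mol, the reaction energy to -48.2 kcal/mol. The saddle point has C4-C1 at 2.49 Å (bond order 0.29). The forming bond has come 23% of its way at the saddle point; the 66 steps of its class computed alike show a median of 25%, eight of ten between 24% and 25%: this step lies at the lower edge of that span, within a point of its end. Cut in two at their median reaction energy, -42.9 kcal/mol, these steps stand so: the more downhill half has its saddle points at a median of 24%, the other half at 25%: within a point of each other: in this class the two halves do not part; this step is of the more downhill half. Three classes computed alike, in the order of their median reaction energies, each with that median and with the median of how far the bonds have come at its saddle points: this step's own class, 66 steps: -42.9 kcal/mol, 25%; 251 steps of the kind a [2+2] cycloaddition of two ketenes to a 4-alkylidene beta-lactone (the diketene type): -30.7 kcal/mol, 33%; 73 steps of the kind a selenoxide syn elimination: -6.7 kcal/mol, 46%. A next step of this step's class has one point to allow for around the class's median: eight of ten or more of its steps keep within that. With the geometries unchanged, a better level, ωB97M-V/def2-TZVP, gives this step a reaction energy of -55.6 kcal/mol. At ωB97M-V/def2-TZVP the median reaction energy for this step's class would be about -51 kcal/mol in place of -42.9 kcal/mol.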